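Look first at what sits on the reacting atoms in `N#CC[N:6]=[N+:3]=[N-:7].CC(=O)OC[C:1]1=[CH:8]CCC1>>CC(=O)OC[C@:1]12CCC[C@H:8]1[N:7]=[N:3][N:6]2CC#N`. N6 of the azide carries a methylene bearing the cyano group, while N7 at the far end carries no group. C1 of the five-membered carbon ring carries a methylene bearing the acetate ester, and C8 next to it carries one hydrogen. The double bond joins C1 to C8. As drawn, two bonds form, N6-C1 and N7-C8. C1-C8 drops to a single bond, and so does N6-N3. The product has a new five-membered ring of C1, C8, N7, N3 and N6, fused onto the carbon ring.

The step drawn here, read from left to right, is a 1,3-dipolar cycloaddition of an azide to an alkene.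

The forecaster reasoned that two new carbon-nitrogen bonds in exchange for two pi bonds should be a clearly downhill trade. It expected the azide's lost delocalisation to give some of that back. The forecaster thought the cyano group would make the azide a somewhat better partner for this alkene. The forecaster reasoned that the alkene lacked strong activation and that its substituted carbon would add to the barrier.

For everything that comes next, unless the sentence names something else, read every energy as electronic energy at ωB97M-V/def2-TZVP on geometries from B3LYP-D3(BJ)/def2-SVP in the gas phase and every barrier as measured from the separated molecules. For the climb itself, the calculation gives a 15.8 kcal/mol barrier above the separated molecules, in electronic energy at ωB97M-V/def2-TZVP//B3LYP-D3(BJ)/def2-SVP in the gas phase. The blind forecast of 22.0 kcal/mol for the barrier in electronic energy above the separated molecules at ωB97M-V/def2-TZVP//B3LYP-D3(BJ)/def2-SVP in the gas phase came out 6.2 kcal/mol too high.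

That same saddle point carries a different number in each kind of energy. The first correction is zero-point energy, and with it the step shows a 17.1 kcal/mol barrier above the separated molecules, in electronic energy with zero-point energy at ωB97M-V/def2-TZVP//B3LYP-D3(BJ)/def2-SVP in the gas phase. Enthalpy comes next, with a 16.4 kcal/mol barrier above the separated molecules, in enthalpy at ωB97M-V/def2-TZVP//B3LYP-D3(BJ)/def2-SVP in the gas phase.

The quantity that enters the rate of a step is the work needed to bring the starting molecules up to the saddle point at a given temperature and pressure. The plain harmonic treatment yields a 31.4 kcal/mol barrier above the separated molecules, in free energy (harmonic, 1 atm) at ωB97M-V/def2-TZVP//B3LYP-D3(BJ)/def2-SVP in the gas phase. The low modes after Grimme give a 31.6 kcal/mol barrier above the separated molecules, in free energy (low modes after Grimme, 1 atm) at ωB97M-V/def2-TZVP//B3LYP-D3(BJ)/def2-SVP in the gas phase. Turning to the standard state, the harmonic count comes to a 29.5 kcal/mol barrier above the separated molecules, in free energy (harmonic, 1 M) at ωB97M-V/def2-TZVP//B3LYP-D3(BJ)/def2-SVP in the gas phase. The low-mode count on that same standard state stands at a 29.7 kcal/mol barrier above the separated molecules, in free energy (low modes after Grimme, 1 M) at ωB97M-V/def2-TZVP//B3LYP-D3(BJ)/def2-SVP in the gas phase.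

Now to where the step leads. The path ends with a reaction energy that comes to -30.1 kcal/mol between the minima at the two ends of the path, in electronic energy at ωB97M-V/def2-TZVP//B3LYP-D3(BJ)/def2-SVP in the gas phase. The same path shows a reaction energy that comes to -25.5 kcal/mol between the minima at the two ends of the path, in electronic energy at B3LYP-D3(BJ)/def2-SVP in the gas phase. The two sides show a reaction energy that comes to -37.9 kcal/mol between the separate, relaxed molecules of the two sides, in electronic energy at ωB97M-V/def2-TZVP//B3LYP-D3(BJ)/def2-SVP in the gas phase. The blind forecast of -28.0 kcal/mol for the reaction energy in electronic energy between the separate, relaxed molecules of the two sides at ωB97M-V/def2-TZVP//B3LYP-D3(BJ)/def2-SVP in the gas phase came out 9.9 kcal/mol too high.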